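Start with what sits on and next to the reacting atoms in the reaction as drawn: `C[Se@@:2](=[O:1])[CH2:7][CH2:3]c1ccoc1>>C[Se:2][OH:1].c1cc([CH:3]=[CH2:7])co1`. The step drawn here, read from left to right, is a selenoxide syn elimination.

What do you have on the left? You have one molecule, `C[Se@@:2](=[O:1])[CH2:7][CH2:3]c1ccoc1`. Its selenium, Se2, carries three groups: a methyl group, the oxygen O1 on a drawn double bond, and the chain carbon C7. The drawing also fixes the configuration at Se2. What lies beyond C7? C7 is a methylene carbon bonded to Se2 and to C3. C3 is a second methylene carbon, and it holds H3, one further hydrogen and the furan ring. That ring has five atoms, four carbons and one oxygen, and the ring carbon joined to the chain is bonded to two ring carbons, with no direct bond to the ring oxygen.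

Now read the atoms as a row: O1 on Se2, Se2 on C7, C7 on C3, and H3 on C3. O1 and H3 stand at the two ends of that row, and they are the pair that become bonded.

Which bonds change? Two break: H3-C3 and C7-Se2. One forms: H3-O1. And C3-C7 rises to a double bond, while Se2-O1 drops to a single bond.

What comes out on the right? Two molecules do. In `C[Se:2][OH:1]`, Se2 bears the methyl group and O1, and O1 bears the former H3. In `[CH2:7]=[CH:3]c1ccoc1`, the furan ring stands unchanged on C3, and C7 is a terminal methylene end.

The geometries come from B3LYP-D3(BJ)/def2-SVP; the barriers, electronic energies in the gas phase, count from the reactant at its lowest located minimum. +0.9 kcal/mol: by so much this step's barrier moves from B3LYP/def2-SVP, 18.7 kcal/mol, to B3LYP-D3(BJ)/def2-SVP, 19.6 kcal/mol. Its class, 35 steps computed alike, has a median of +0.6 kcal/mol for that change, with eight of ten from -0.1 kcal/mol to +0.9 kcal/mol: this step lies at the upper edge of that span. What to allow for on a next step of this class computed alike: 0.7 kcal/mol around the barrier at B3LYP/def2-SVP with the class's median added, as in eight of ten or more of these steps. This step's own sum, 19.3 kcal/mol, misses its barrier at B3LYP-D3(BJ)/def2-SVP by 0.3 kcal/mol: within the allowance; taken as it is, the barrier at B3LYP/def2-SVP misses that at B3LYP-D3(BJ)/def2-SVP by 0.9 kcal/mol; this step is itself among the 35 steps counted.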